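`C[Si](C)(C)[C@H:5]1[CH:1]=[CH:4][O:8]1>>C[Si](C)(C)/[CH:5]=[CH:1]/[CH:4]=[O:8]`

`O=[N+]([O-])c1ccc([C@@H:5]2[CH:1]=[CH:4][O:8]2)cc1>>O=[N+]([O-])c1ccc(/[CH:5]=[CH:1]/[CH:4]=[O:8])cc1`

The pair shown is made of two reactions of a single class: each time, from left to right as drawn, a four-electron ring opening of a 2H-oxete.

The single change between the two members is the group on C5: a trimethylsilyl group in the trimethylsilyl member, a 4-nitrophenyl group in the 4-nitrophenyl member. The left-hand side of each reaction is a four-membered ring of three carbons and one oxygen, with one carbon-carbon double bond in the ring. The right-hand side of each reaction is an open-chain unsaturated aldehyde: a chain of three carbons with the carbonyl oxygen at one end and the changed group at the other. The bond changes are the same in both members. O8-C5 breaks, and the ring is gone. C4-C1 drops to a single bond. C1-C5 rises to a double bond, and O8-C4 rises to a double bond, the carbonyl of the aldehyde. The changed group is bonded directly to C5, an atom whose bonds change, on both sides. On the left-hand side C5 is a ring carbon bonded to O8 and C1; on the right-hand side it is the chain end, double-bonded to C1. The trimethylsilyl group is attached through its silicon, the 4-nitrophenyl group through the benzene-ring carbon para to the nitro group.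

At neither level is a structure relaxed again: reactants and products stand as optimised at B3LYP-D3(BJ)/def2-SVP; what is compared throughout is the electronic reaction energy in the gas phase; for both members the reaction energy is taken between the reactant and the product, each at its lowest located minimum, right-hand side less left-hand side; reaction energies are ranked with their signs, the more negative being the lower, and not ranked at 1.0 kcal/mol or less apart.

The trimethylsilyl member's reaction energy at B3LYP-D3(BJ)/def2-SVP amounts to -30.5 kcal/mol, the 4-nitrophenyl member's to -32.9 kcal/mol; the two differ by 2.4 kcal/mol, with the 4-nitrophenyl member the lower.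

At B3LYP-D3(BJ)/def2-TZVP the reaction energy of the trimethylsilyl member is -32.6 kcal/mol and that of the 4-nitrophenyl member -34.3 kcal/mol: the 4-nitrophenyl member is lower in reaction energy by 1.7 kcal/mol.

The difference, the 4-nitrophenyl member's reaction energy less the trimethylsilyl member's, is itself a reaction energy: that of a formal exchange, the 4-nitrophenyl member's reaction run forwards and the trimethylsilyl member's run backwards.

From B3LYP-D3(BJ)/def2-SVP to B3LYP-D3(BJ)/def2-TZVP, -2.1 kcal/mol is the shift of the trimethylsilyl member's reaction energy and -1.4 kcal/mol that of the 4-nitrophenyl member's: the difference goes from -2.4 kcal/mol to -1.7 kcal/mol, a change of 0.7 kcal/mol.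

In this class, where 367 pairs of 263 reactions are counted, a reaction energy shifts by 0.9 kcal/mol in the median, a difference by 0.6 kcal/mol (sizes only); eight in ten differences change by 1.2 kcal/mol at most; for the 302 pairs that can be ranked at B3LYP-D3(BJ)/def2-SVP, the ranking at B3LYP-D3(BJ)/def2-TZVP is the same in 285, reversed in none and too close to call in 17; the pairs counted for the class include this pair.

Looking ahead to the next pair of this class, the difference at B3LYP-D3(BJ)/def2-SVP is kept as the estimate at B3LYP-D3(BJ)/def2-TZVP, with 1.2 kcal/mol either way covering eight cases out of ten; the ranking is kept in 285 of 302 ranked pairs; a difference changes by 0.6 kcal/mol in the median, a reaction energy on its own shifts by 0.9 kcal/mol: more, though not twice as much; the counts compare one setting with the other and give no verdict on either level.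

Carried over unchanged, this pair's difference would be off by 0.7 kcal/mol, within the 1.2 kcal/mol allowed; the 4-nitrophenyl member stays the lower member, at B3LYP-D3(BJ)/def2-SVP and at B3LYP-D3(BJ)/def2-TZVP.

How often such an estimate holds was counted on some computed cases of the class; for further cases it may hold less often.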